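Groups at the reacting atoms, straight from the drawing: `[N-:7]=[N+:3]=[O:6].Clc1cccc(C[C:2]#[CH:5])c1>>Clc1cccc(C[c:2]2[o:6][n:3][n:7][cH:5]2)c1`. The step drawn here, read from left to right, is a 1,3-dipolar cycloaddition of nitrous oxide to an alkyne. C2, the inner alkyne carbon, carries a methylene that links it to a benzene ring, with chlorine meta to that methylene on the ring. C5, the alkyne end, carries only its hydrogen. Nitrous oxide is a bare chain of three atoms, N7, N3, O6, with no substituent anywhere; N3 is drawn with a plus charge and N7 with a minus charge. Two bonds form: O6-C2 and N7-C5. The alkyne's C2-C5 is drawn triple, and O6-N3 and N3-N7 are drawn double in nitrous oxide; all three are ring bonds in the product. What is new there is an aromatic ring of five atoms, drawn with no formal charges, in which C2 bears O6 and the methylene, and C5 bears N7 and its hydrogen. The geometries come from B3LYP-D3(BJ)/def2-SVP; the barriers, electronic energies in the gas phase, count from the separated molecules. This step's barrier reads 22.6 kcal/mol at B3LYP-D3(BJ)/def2-SVP and 28.2 kcal/mol at ωB97M-V/def2-TZVP, a move by +5.6 kcal/mol. That move has a median of +5.5 kcal/mol in its class (119 steps computed alike) and runs from +5.1 kcal/mol to +5.8 kcal/mol in eight of ten: this step lies inside that span. On a next step computed alike the B3LYP-D3(BJ)/def2-SVP barrier and the class's median together estimate the barrier that ωB97M-V/def2-TZVP would give, allowance 0.4 kcal/mol: the sum lay that near in eight of ten or more of the steps counted. Taken as it is, this step's barrier at B3LYP-D3(BJ)/def2-SVP misses the one at ωB97M-V/def2-TZVP by 5.6 kcal/mol; with the median added it reads 28.1 kcal/mol and misses by 0.1 kcal/mol: within the allowance. The 119 steps counted include this step.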